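Let us begin at the reactant end of the path, with every bond still as drawn. This is the step in front of you: `[N-:3]=[N+:7]=[O:8].c1coc(C[C:2]#[CH:1])n1>>c1coc(C[c:2]2[o:8][n:7][n:3][cH:1]2)n1`. The step drawn here, read from left to right, is a 1,3-dipolar cycloaddition of nitrous oxide to an alkyne.

Look at the left-hand partner, `[N-:3]=[N+:7]=[O:8]`. It is a chain of three atoms, N3, N7 and O8. The central N7 carries the formal positive charge, the terminal N3 carries the formal negative charge, and both links are drawn as double bonds. Now take the other partner, `c1coc(C[C:2]#[CH:1])n1`. Its triple bond joins C1, which carries a hydrogen, to C2. A methylene group ties C2 to a five-membered ring holding one oxygen and one nitrogen, and that ring is drawn alike on both sides of the arrow.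

Then read the right-hand side, `c1coc(C[c:2]2[o:8][n:7][n:3][cH:1]2)n1`. Every atom on the left reappears here, so nothing leaves. You can read two new bonds off the drawing: O8-C2 forms and N3-C1 forms. Notice which end goes where. O8 is joined to C2, the carbon bearing the methylene group, and N3 is joined to C1, the carbon bearing the hydrogen. O8, N7, N3, C1 and C2 are now linked in a ring. The product therefore holds two five-membered rings, joined by the methylene group.

We need two conventions for the walk along the path. Unless the sentence names something else, read every energy as electronic energy at B3LYP-D3(BJ)/def2-SVP in the gas phase and every barrier as measured from the complex of the two partners. The bond orders are of Wiberg's kind, in the IAO basis. The path has a single stage.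

Now fix your eye on the forming bonds, O8-C2 and N3-C1. Once 26% of the stretch of the path in which the bonds change lies behind, the electronic energy at B3LYP-D3(BJ)/def2-SVP in the gas phase has come to 25.6 kcal/mol above the complex of the two partners; O8-C2 measures 2.22 Å (bond order 0.20), N3-C1 measures 2.10 Å (0.29).

Where does the transition state lie? The transition state comes at 32% of the stretch of the path in which the bonds change.

How high does it stand? The calculation finds a 26.3 kcal/mol barrier in electronic energy above the complex of the two partners at B3LYP-D3(BJ)/def2-SVP in the gas phase. Beside it stands a 30.7 kcal/mol barrier in electronic energy above the complex of the two partners at ωB97M-V/def2-TZVP//B3LYP-D3(BJ)/def2-SVP in the gas phase.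

How far have the two forming bonds come at the transition state? At the transition state the two forming bonds stand, on average, at 27% of their change in bond order; under 40% counts as early and over 60% as late, so it is early; the per cent of the stretch measures something else, the place on the way.

Now cross to the other side of the barrier and look again at O8-C2 and N3-C1. Once 99% of the stretch of the path in which the bonds change lies behind, the electronic energy at B3LYP-D3(BJ)/def2-SVP in the gas phase has come to 33.9 kcal/mol below the complex of the two partners; O8-C2 measures 1.42 Å (bond order 1.09), N3-C1 measures 1.40 Å (1.22). From the point at 99% of that stretch the energy has 8.7 kcal/mol yet to fall to the minimum at the product end of the path. The calculation gives a reaction energy of -42.6 kcal/mol in electronic energy between the minima at the two ends of the path at B3LYP-D3(BJ)/def2-SVP in the gas phase.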